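Student: If a paper quotes a barrier for this loss of dihydrogen, how far does that number depend on the level at which it was evaluated?

Tutor: Let us begin with the molecule itself, `N#C[CH:7](C#N)[NH:9][CH3:4]`. The carbon C7 carries two cyano groups, one hydrogen, H7, and the nitrogen N9. On its other side N9 holds one hydrogen of its own and the methyl carbon C4, and H4 is one of the three hydrogens on C4. The two hydrogens that leave thus sit on two carbons that are joined through one nitrogen.

Now read the step as drawn: `N#C[CH:7](C#N)[NH:9][CH3:4]>>N#C[C:7](=C=[N-])[NH:9][CH2+:4].[H][H]`. C4-H4 breaks, C7-H7 breaks, and H4-H7 forms, so that `[H][H]` departs. What remains is `[CH2+:4][NH:9][C:7](=C=[N-])C#N`, drawn with a positive formal charge on C4 and a negative formal charge on the nitrogen of one former cyano group, whose carbon is now drawn doubly bonded to C7 and whose carbon-nitrogen triple bond has dropped to a double bond. Count the atoms that take part at the saddle point: H4, C4, N9, C7 and H7. At the saddle point these reacting atoms form a ring of five atoms.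

The saddle point and the minima on both sides of it were optimised once, at B3LYP-D3(BJ)/def2-SVP; each other level is a single point on those geometries. Two questions are open. How high is the climb to this saddle point, and where does the path end in energy? And what happens to both values when the level changes?

A word on conventions: what follows is electronic energy at B3LYP-D3(BJ)/def2-SVP in the gas phase wherever nothing else is named, with each barrier counted from the minimum at the reactant end of the path. For the climb the calculation gives a barrier of 54.1 kcal/mol in electronic energy above the minimum at the reactant end of the path at B3LYP-D3(BJ)/def2-SVP in the gas phase. For the far end of the path it gives a reaction energy in electronic energy between the minima at the two ends of the path at B3LYP-D3(BJ)/def2-SVP in the gas phase that comes to 32.9 kcal/mol.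

Next in line by name is the level that keeps the basis set. There the calculation gives a barrier of 56.2 kcal/mol in electronic energy above the minimum at the reactant end of the path at B3LYP/def2-SVP//B3LYP-D3(BJ)/def2-SVP in the gas phase. As for the shift, set against B3LYP-D3(BJ)/def2-SVP, B3LYP/def2-SVP//B3LYP-D3(BJ)/def2-SVP raises the barrier, counted from the minimum at the reactant end of the path, by 2.1 kcal/mol, both in electronic energy in the gas phase. For the two ends of the path it gives a reaction energy in electronic energy between the minima at the two ends of the path at B3LYP/def2-SVP//B3LYP-D3(BJ)/def2-SVP in the gas phase that comes to 33.0 kcal/mol.

Then comes the third level. Here the calculation gives a barrier of 64.1 kcal/mol in electronic energy above the minimum at the reactant end of the path at M06-2X/def2-TZVP//B3LYP-D3(BJ)/def2-SVP in the gas phase, and for the ends of the path a reaction energy in electronic energy between the minima at the two ends of the path at M06-2X/def2-TZVP//B3LYP-D3(BJ)/def2-SVP in the gas phase that comes to 39.3 kcal/mol. As for the shift in your quoted number, set against B3LYP-D3(BJ)/def2-SVP, M06-2X/def2-TZVP//B3LYP-D3(BJ)/def2-SVP raises the barrier, counted from the minimum at the reactant end of the path, by 9.9 kcal/mol, both in electronic energy in the gas phase.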